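The bond that has to be made in `CO[C:7](=[O:6])[N-:9][N+:2]#[C:4]c1cccnc1>>CO[c:7]1[o:6][c:4](-c2cccnc2)[n:2][n:9]1` is C4-O6, and nothing in the drawing breaks outright. Along the chain the drawing also changes: C7-O6 drops to a single bond, N9-C7 rises to a double bond, and C4-N2 goes from a triple to a double bond. The labelled atoms run from O6 through C7, N9 and N2 to C4, so joining the two ends closes a ring. The reactant carries a positive formal charge on N2 and a negative one on N9; the product carries neither. C7 keeps its methoxy group and C4 keeps its pyridine ring. The product's new ring is five-membered and bears both groups.

The step drawn here, read from left to right, is a ring closure of an N-acyl nitrile imine to a 1,3,4-oxadiazole. The ring closes through the carbonyl oxygen of the alkoxycarbonyl group on nitrogen, not through that group's alkoxy oxygen.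

How high is the barrier to this closure? From which point on the energy profile is that height counted? How does the number move when the same structures are taken to other levels of theory, and when a continuum medium surrounds them?

Unless the sentence names something else, read every energy as electronic energy at ωB97M-V/def2-TZVP on geometries from B3LYP-D3(BJ)/def2-SVP in the gas phase and every barrier as measured from the reactant at its lowest located minimum. For the closure of C4-O6, the calculation gives a barrier of 9.4 kcal/mol in electronic energy above the reactant at its lowest located minimum at ωB97M-V/def2-TZVP//B3LYP-D3(BJ)/def2-SVP in the gas phase.

One molecule reacts here, so the count starts at a minimum of that molecule. The figure just given starts from the zero named above. The minimum at the reactant end of the path is a starting point of its own, and from there the same saddle point presents a barrier of 6.9 kcal/mol in electronic energy above the minimum at the reactant end of the path at ωB97M-V/def2-TZVP//B3LYP-D3(BJ)/def2-SVP in the gas phase.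

Next comes the level of theory. Level after level on the same structures (the saddle point and the minima on both sides, from B3LYP-D3(BJ)/def2-SVP), the barrier in electronic energy above the reactant at its lowest located minimum in the gas phase reads 11.0 kcal/mol at B3LYP-D3(BJ)/def2-SVP, 9.2 kcal/mol at B3LYP-D3(BJ)/6-31G(d), 13.0 kcal/mol at M06-2X/def2-TZVP, 11.6 kcal/mol at ωB97X-D/def2-SVP and 9.4 kcal/mol at ωB97M-V/def2-TZVP. The geometry's own level serves as the reference for three comparisons. Keeping the functional, in electronic energy in the gas phase, the change from B3LYP-D3(BJ)/def2-SVP to B3LYP-D3(BJ)/6-31G(d)//B3LYP-D3(BJ)/def2-SVP lowers the barrier, counted from the reactant at its lowest located minimum, by 1.8 kcal/mol. Turning to another functional, in electronic energy in the gas phase, the change from B3LYP-D3(BJ)/def2-SVP to M06-2X/def2-TZVP//B3LYP-D3(BJ)/def2-SVP raises the barrier, counted from the reactant at its lowest located minimum, by 2.0 kcal/mol. With the basis set of the geometry kept, in electronic energy in the gas phase, the change from B3LYP-D3(BJ)/def2-SVP to ωB97X-D/def2-SVP//B3LYP-D3(BJ)/def2-SVP moves the barrier, counted from the reactant at its lowest located minimum, by 0.6 kcal/mol: the two values count as about the same.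

The surrounding medium comes last, with two solvents and two continuum models for each. For the first solvent, at B3LYP-D3(BJ)/def2-SVP, in electronic energy, a conductor-like polarizable continuum model of acetonitrile in place of the gas phase raises the barrier, counted from the reactant at its lowest located minimum, by 2.1 kcal/mol. With the second model of that solvent, at B3LYP-D3(BJ)/def2-SVP, in electronic energy, the SMD (solvation model based on density) continuum model of acetonitrile in place of the gas phase raises the barrier, counted from the reactant at its lowest located minimum, by 2.1 kcal/mol. For the other solvent, at B3LYP-D3(BJ)/def2-SVP, in electronic energy, a conductor-like polarizable continuum model of toluene in place of the gas phase raises the barrier, counted from the reactant at its lowest located minimum, by 1.1 kcal/mol. With that solvent's second model, at B3LYP-D3(BJ)/def2-SVP, in electronic energy, the SMD (solvation model based on density) continuum model of toluene in place of the gas phase raises the barrier, counted from the reactant at its lowest located minimum, by 1.4 kcal/mol.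

Where does the step lead? The closure ends with a reaction energy of -24.4 kcal/mol in electronic energy between the minima at the two ends of the path at B3LYP-D3(BJ)/def2-SVP in the gas phase. The step has a reaction energy of -33.6 kcal/mol in electronic energy between the minima at the two ends of the path at ωB97M-V/def2-TZVP//B3LYP-D3(BJ)/def2-SVP in the gas phase.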